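Question: by what path, and over what barrier, does the step `CN(C)C(=O)[C@H:1]1[CH2:3][C@@H:4]2[CH:9]=[CH:8][C@H:10]1[CH:6]=[CH:7]2>>CN(C)C(=O)[CH:1]=[CH2:3].[cH:4]1[cH:9][cH:8][cH:10][cH:6][cH:7]1` run?

Answer. The dimethylamide group sits on C1, attached through its carbonyl carbon. C1 carries one hydrogen and is bonded to C3, a methylene carbon, and to C10. C3 is bonded to C4. C4 and C10 are the two bridgehead carbons, joined by three bridges: C1 and C3 in the first, C9 and C8 in the second, C7 and C6 in the third. Each of the last two bridges holds a drawn double bond. The ring of C4, C9, C8, C10, C6 and C7 leaves as `[cH:4]1[cH:9][cH:8][cH:10][cH:6][cH:7]1`, and the remaining atoms leave as `[CH2:3]=[CH:1]C(=O)N(C)C`. C4-C3 and C10-C1 break. C1-C3 rises to a double bond. As drawn, from left to right, this step is a retro-Diels-Alder loss of an alkene from a bicyclooctadiene to an arene.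

From these structures one would expect a large driving force. The forecaster judged the transition state early because the step should be strongly exothermic. Stretching C10-C1 would build partial radical or anionic character on C1, and the adjacent carbonyl should stabilize it. C3 would have no such neighbour. The forecaster concluded that C10-C1 would change before C4-C3. The path would run in one concerted stage with a single saddle point and no intermediate. The forecaster judged that the amide group would lower the barrier of a simple hydrocarbon framework slightly.

For the numbers, unless something else is named, an energy here is an electronic energy at B3LYP-D3(BJ)/def2-SVP in the gas phase, and a barrier is counted from the minimum at the reactant end of the path. By bond order is meant the Wiberg bond order in the IAO basis.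

Where does the transition state lie? The transition state lies at 44% of the stretch of the path in which the bonds change. There the atoms to watch are C4, C3, C10 and C1: at 44% of the stretch of the path in which the bonds change the electronic energy at B3LYP-D3(BJ)/def2-SVP in the gas phase is 22.6 kcal/mol above the minimum at the reactant end of the path, with C4-C3 at 1.93 Å (bond order 0.57), C10-C1 at 2.25 Å (0.39).

How high is this saddle point? The calculation gives a barrier in electronic energy above the minimum at the reactant end of the path at B3LYP-D3(BJ)/def2-SVP in the gas phase that comes to 22.6 kcal/mol. Right beside it stands a barrier in electronic energy above the minimum at the reactant end of the path at ωB97M-V/def2-TZVP//B3LYP-D3(BJ)/def2-SVP in the gas phase that comes to 29.9 kcal/mol. The blind forecast of 33.0 kcal/mol for the barrier in electronic energy above the minimum at the reactant end of the path at B3LYP-D3(BJ)/def2-SVP in the gas phase lies 10.4 kcal/mol over the calculated value.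

On position, the blind forecast that the transition state would be early does not hold: judged by how far the bond changes have come, the transition state is central.

Do C10-C1 and C4-C3 change together or one after the other? C10-C1 reaches half of its change at 38% of the stretch of the path in which the bonds change, and C4-C3 reaches half of its change at 50% of that stretch. The blind forecast that C10-C1 would change before C4-C3 along the path has the numbers leaning in its favour: they put C10-C1 ahead, though not by enough on every measure for a firm call.

As to the shape of the path, the forecast that the path would run in one stage holds: the path runs in one stage.

Then C4-C3 and C10-C1 again: at 100% of the stretch of the path in which the bonds change the electronic energy at B3LYP-D3(BJ)/def2-SVP in the gas phase is 0.9 kcal/mol below the minimum at the reactant end of the path, with C4-C3 at 2.56 Å (bond order 0.06), C10-C1 at 2.74 Å (0.04).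

The point at 100% of that stretch is not the path's end: its energy stands 11.6 kcal/mol above the minimum at the product end of the path. The step has a reaction energy of -12.5 kcal/mol in electronic energy between the minima at the two ends of the path at B3LYP-D3(BJ)/def2-SVP in the gas phase.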